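Begin with what the forecaster could see: the structures, the bonds that change, the level, the medium and the question asked. What it could not see was any number from the calculation. You start from the same place, so look at the step it had in front of it: `C/[CH:8]=[CH:3]/[CH2:1][CH2:9]/[CH:4]=[CH:6]/c1cccc(F)c1>>C[C@@H:8]([CH:3]=[CH2:1])[C@@H:6](c1cccc(F)c1)[CH:4]=[CH2:9]`

The step drawn here, read from left to right, is a Cope rearrangement.

What can you read off the drawing? In the reactant, C8 carries the methyl group and is double-bonded to C3, while C6 carries the fluorinated benzene ring and is double-bonded to C4. Between these two alkenes lie the methylene carbons C1 and C9. In the same step C1-C9 breaks and C8-C6 forms. C3-C1 and C9-C4 rise to double bonds, and C8-C3 and C4-C6 drop to single bonds. The product therefore has two terminal alkenes, and the ring stands on the saturated carbon C6.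

What would you make of that from the structures alone? The forecaster reasoned that the step should cost stability, because the conjugation of the C4-C6 alkene with the ring would be lost and two internal alkenes would give way to two terminal ones. The forecaster reasoned that an uphill step should push the transition state toward the product. It expected C1-C9 to be noticeably stretched and C8-C6 to be fairly well formed. The forecaster argued that the substituents on C8 and C6 should keep the forming distance slightly longer than the breaking one. The forecaster judged that the ring should not substantially lower the barrier. It expected the lost conjugation to raise the barrier somewhat above that of a bare chair rearrangement. The forecaster concluded that the transition state would be central.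

Now open the calculation. What does the path look like? The path has a single stage. At its saddle point the six atoms of the ring in which the bonds form and break lie roughly as in the chair form of cyclohexane, not as in its boat form.

Take the new bond. You can set C8-C6 measuring 1.56 Å at the product end of the path beside C8-C6 measuring 2.17 Å at the transition state. The forecast of 2.12 Å for C8-C6 was 0.05 Å too short, which counts as a hit.

Turn next to the bond that breaks. Here the calculation pairs C1-C9 measuring 1.55 Å at the reactant end of the path with C1-C9 measuring 2.26 Å at the transition state. The forecast of 2.03 Å for C1-C9 was 0.23 Å too short. The guess that the forming distance would be slightly longer than the breaking one does not hold: C1-C9 is the longer of the two at the transition state.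

Lengths are one measure, so how far have the bonds come in electronic terms? The bond orders are of Wiberg's kind, in the IAO basis and the charges are IAO charges, at B3LYP-D3(BJ)/def2-SVP. Among the bonds that turn from double to single, the saddle point has a bond order of 1.38 for C8-C3 at the transition state and a bond order of 1.34 for C4-C6. Among those that turn from single to double, the same structure has a bond order of 1.53 for C3-C1 and a bond order of 1.55 for C9-C4. For the two bonds at the heart of the step, you find a bond order of 0.42 for C8-C6 and a bond order of 0.34 for C1-C9. C8-C6 stands at 45% of its change in bond order, and C1-C9 stands at 65% of its change in bond order. The two forming and breaking bonds have made 55% of their change in bond order on average. The blind forecast that the transition state would be central holds: the transition state is central.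

That leaves the energy. Unless something else is named, an energy here is an electronic energy at ωB97M-V/def2-TZVP on geometries from B3LYP-D3(BJ)/def2-SVP in the gas phase and a barrier is counted from the reactant at its lowest located minimum. For the whole step, you have a reaction energy that comes to 5.1 kcal/mol between the reactant and the product, each at its lowest located minimum, in electronic energy at ωB97M-V/def2-TZVP//B3LYP-D3(BJ)/def2-SVP in the gas phase. And how high is the climb? The calculation arrives at a barrier of 39.3 kcal/mol above the reactant at its lowest located minimum, in electronic energy at ωB97M-V/def2-TZVP//B3LYP-D3(BJ)/def2-SVP in the gas phase. The blind forecast of 36.0 kcal/mol for the barrier in electronic energy above the reactant at its lowest located minimum at ωB97M-V/def2-TZVP//B3LYP-D3(BJ)/def2-SVP in the gas phase was 3.3 kcal/mol too low.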